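`C=C[N:6]=[N+:1]=[N-:3].CC(C)[C:8](C)=[CH2:5]`

Two new bonds have to be made on this board, N6-C8 and N3-C5, and the whole change as drawn is `C=C[N:6]=[N+:1]=[N-:3].CC(C)[C:8](C)=[CH2:5]>>C=C[N:6]1[N:1]=[N:3][CH2:5][C@@:8]1(C)C(C)C`. No bond is drawn as broken outright. N6-N1 drops to a single bond and C8-C5 drops to a single bond.

Let us read the left-hand side slowly. We have a chain of three nitrogens, N6, N1 and N3. N6 carries the vinyl group, N1 carries the formal positive charge and N3 carries the formal negative charge. The other molecule has a carbon-carbon double bond between C8 and C5. C5 is a bare methylene end, and C8 carries a methyl group and an isopropyl group.

Now the right-hand side. The drawing has a ring of five atoms, in the sequence N6, N1, N3, C5, C8, and we see no formal charges left. N6 keeps its vinyl group and has C8 as a new neighbour. N3 has C5 as a new neighbour. C8 is a stereocentre, with N6, C5, the methyl group and the isopropyl group around it.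

The step drawn here, read from left to right, is a 1,3-dipolar cycloaddition of an azide to an alkene.

N6-C8 and N3-C5 are the two bonds that form. For everything that comes, energies are given in electronic energy at B3LYP-D3(BJ)/def2-SVP in the gas phase and a barrier is counted from the complex of the two partners, unless something else is named. For the bonds, the bond orders are of Wiberg's kind, in the IAO basis. The path has a single stage.

Where does the transition state lie? The transition state lies at 41% of the stretch of the path in which the bonds change. The distances to read are those of N6-C8 and N3-C5: 41% of the way along the stretch of the path in which the bonds change, the electronic energy at B3LYP-D3(BJ)/def2-SVP in the gas phase lies 17.5 kcal/mol above the complex of the two partners; N6-C8 measures 2.23 Å (bond order 0.27), N3-C5 measures 2.10 Å (0.39).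

How far have the bond changes come at the transition state? Judged by how far the bond changes have come at the transition state, 33% on average (under 40% early, over 60% late), the transition state is early; the per cent of the stretch says where it lies on the way, which is another measure.

And how high is the climb? The calculation has a barrier of 17.5 kcal/mol at B3LYP-D3(BJ)/def2-SVP in the gas phase, in electronic energy, above the complex of the two partners, and right beside it stands a barrier of 23.2 kcal/mol at ωB97M-V/def2-TZVP//B3LYP-D3(BJ)/def2-SVP in the gas phase, in electronic energy, above the complex of the two partners.

On the product side of the saddle point we keep our eyes on N6 and C8, and on N3 and C5: 76% of the way along the stretch of the path in which the bonds change, the electronic energy at B3LYP-D3(BJ)/def2-SVP in the gas phase lies 3.5 kcal/mol above the complex of the two partners; N6-C8 measures 1.93 Å (bond order 0.63), N3-C5 measures 1.65 Å (0.86).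

From the point at 76% of that stretch the energy has 27.1 kcal/mol yet to fall to the minimum at the product end of the path. The calculation gives a -23.6 kcal/mol reaction energy at B3LYP-D3(BJ)/def2-SVP in the gas phase, in electronic energy, between the minima at the two ends of the path.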